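Which bonds have to be made and broken in `C(c1cc(oc2c1c([nH]c([C:7](C)=[CH2:5])n2)=O)=O)C.C1[CH:2]CCCC1>>C1C[CH:2](CCC1)[CH2:5][C:7](C)c1nc2oc(=O)cc(c2c(=O)[nH]1)CC`? C5-C2 forms, joining the methylene carbon C5 of the substrate to the radical carbon C2 of the cyclohexyl radical. No bond is drawn as breaking. C5-C7 becomes a single bond, and in the product the radical centre stands on C7.

In kind, the step is an attack of a carbon radical on the unsubstituted end of a vinyl arene.

What sits on the reacting atoms? C5 bears two hydrogens besides its bond to C7. C7 carries a methyl group and a ring carbon flanked by two ring nitrogens. C2 bears one hydrogen and two ring carbons. The cyclohexyl radical is a six-membered carbon ring.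

How close do C5 and C2 have to come, and what has happened to the double bond at that point? The calculation shows C5-C2 at 2.43 Å in the transition structure, beside C5-C7 at 1.35 Å at the saddle.

What are the reference values for those two bonds? The drawn double bond has C5-C7 at 1.33 Å at the start of the path. The drawn single bond has a C5-C7 separation of 1.49 Å at the product end of the path, and the new bond has C5-C2 measuring 1.55 Å at the product end.

How high is the climb to this transition state? For the energies, the measure is gas-phase free energy (1 atm, 298 K, low modes treated after Grimme), from the complex of the two partners. Both geometries and energies were computed with OrbMol v2, which is a neural network potential. The addition of C2 to C5 comes out, as computed, with a 5.0 kcal/mol barrier. The start is one located arrangement of the partners, in one conformer, which need not be the lowest.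

And where does the step finish? The calculation gives the addition a reaction energy that comes to -24.5 kcal/mol from one end of the path to the other. The potential imitates ωB97M-V with def2-TZVPD.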